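`O=c1o[cH:6][cH:8][cH:5][cH:4]1.CC(C)/[CH:1]=[CH:9]/[N+](=O)[O-]`

What has to be made and broken at C4-C1, C6-C9, C1-C9, C4-C5, C6-C8 and C5-C8 in `O=c1o[cH:6][cH:8][cH:5][cH:4]1.CC(C)/[CH:1]=[CH:9]/[N+](=O)[O-]>>CC(C)[C@H:1]1[C@H:4]2C(=O)O[C@H:6]([CH:8]=[CH:5]2)[C@@H:9]1[N+](=O)[O-]`?

The step drawn here, read from left to right, is a Diels-Alder reaction of a 2-pyrone with an alkene.

C4-C1 and C6-C9 are the two new single bonds of the product side. C1-C9 drops to a single bond. C4-C5 and C6-C8 each drop to a single bond, and C5-C8 rises to a double bond. All atoms of both molecules end up in one product.

On the left stand two molecules. The pyrone is a six-membered ring of five carbons and one oxygen, with a carbonyl group on a carbon next to the ring oxygen. Its ring atoms C4, C5, C8 and C6 each carry one hydrogen; C4 is bonded to the carbonyl carbon, and C6 to the ring oxygen. The other molecule is an open-chain alkene with one hydrogen on each of C1 and C9; C1 bears an isopropyl group, and C9 bears a nitro group.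

On the right stands one bicyclic lactone. Its bridgehead carbons are C4 and C6, and three bridges of two atoms each link them: C1 with C9, C5 with C8, and the carbonyl carbon with the ring oxygen. A new carbon ring runs through C4, C1, C9, C6, C8 and C5. Each of C1, C4, C6 and C9 is drawn as a stereocentre with one hydrogen.

One set of geometries, optimised at B3LYP-D3(BJ)/def2-SVP, serves both levels; all energies are electronic energies in the gas phase; by reaction energy is meant the difference between the separate, relaxed molecules of the two sides. This step's reaction energy is -26.5 kcal/mol at M06-2X/def2-TZVP and -30.4 kcal/mol at ωB97M-V/def2-TZVP; that is a shift of -3.9 kcal/mol. Among the 317 steps counted for this class, shifts run from -4.7 kcal/mol to -3.5 kcal/mol in eight cases of ten, with a median of -4.1 kcal/mol; this step, one of those counted, lies inside that span. For a further step in this class, take 4.1 kcal/mol off the value at M06-2X/def2-TZVP, and the result estimates that step's reaction energy at ωB97M-V/def2-TZVP, with a margin of 0.6 kcal/mol, as far as that span reaches from the median; such a margin covers the move from one level to the other and says nothing of the error left at the second. Applied to this step, the rule turns -26.5 kcal/mol into -30.6 kcal/mol (less 4.1 kcal/mol); at ωB97M-V/def2-TZVP the calculation gives -30.4 kcal/mol, 0.2 kcal/mol away, inside the margin.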